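`C[SiH:2](C)[O:6]/[C:5](C(F)(F)F)=[CH:8]\[C:9](C1CC1)=[O:1]>>C[SiH:2](C)[O:1]/[C:9](C1CC1)=[CH:8]\[C:5](C(F)(F)F)=[O:6]`

`C[SiH:2](C)[O:6]/[C:5](C(F)(F)F)=[CH:8]\[C:9](C(F)F)=[O:1]>>C[SiH:2](C)[O:1]/[C:9](C(F)F)=[CH:8]\[C:5](C(F)(F)F)=[O:6]`

Taken from left to right as drawn, the one reaction is a 1,5-shift of a silyl group between the two oxygens of a silyl enol ether of a 1,3-dicarbonyl compound and so is the other.

One group separates the two structures: the cyclopropyl member carries a cyclopropyl ring on C9, and the difluoromethyl member carries a difluoromethyl group on C9. On the left-hand side of each reaction, Si2, with its two methyl groups and its hydrogen, is bonded to O6. O6 is bonded to C5, which also bears the trifluoromethyl group. C5 is double-bonded to C8, and C8 is joined by a single bond to C9, the ketone carbon, whose carbonyl oxygen is O1. On the right-hand side of each reaction, Si2 is bonded to O1, the ketone carbon is C5, and its carbonyl oxygen is O6. The bond changes are the same in both members. O1-Si2 forms and O6-Si2 breaks. C9-C8 rises to a double bond, and so does C5-O6. O1-C9 drops to a single bond, and so does C8-C5. The changed group stands on C9 on both sides, and C9 is itself an atom whose bonds change. On the left-hand side the group is a substituent of the ketone carbon. On the right-hand side it is a substituent of the alkene carbon that holds the silylated oxygen. In each case the group is one atom away from O1, and C9 is separated from O6 by C8 and C5.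

The same structures, those optimised at B3LYP-D3(BJ)/def2-SVP, are used at both levels; the four reaction energies are electronic energies, computed for the gas phase; a difference of 1.0 kcal/mol or less is too close to call; above that, the lower reaction energy is the more negative or less positive one; for both members the reaction energy is taken between the reactant and the product, each at its lowest located minimum, right-hand side less left-hand side.

At M06-2X/def2-TZVP the cyclopropyl member shows a reaction energy of 1.8 kcal/mol, the difluoromethyl member one of -0.2 kcal/mol; the difluoromethyl member's reaction energy is the lower of the two, by 2.0 kcal/mol.

For the reaction energy at ωB97M-V/def2-TZVP the calculation returns 1.6 kcal/mol for the cyclopropyl member and 0.0 kcal/mol for the difluoromethyl member: a difference of 1.6 kcal/mol, and the difluoromethyl member lies lower.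

The difluoromethyl member's reaction energy less the cyclopropyl member's equals the energy of an exchange on paper, in which the difluoromethyl member's reaction runs forwards and the cyclopropyl member's backwards.

From M06-2X/def2-TZVP to ωB97M-V/def2-TZVP, -0.2 kcal/mol is the shift of the cyclopropyl member's reaction energy and +0.2 kcal/mol that of the difluoromethyl member's; the difference reads -2.0 kcal/mol at M06-2X/def2-TZVP and -1.6 kcal/mol at ωB97M-V/def2-TZVP and so changes by 0.4 kcal/mol.

For 41 pairs from 50 reactions of the class, signs aside, the median is 0.1 kcal/mol for a reaction energy's shift and 0.1 kcal/mol for a difference's change, and 0.2 kcal/mol bounds the change in eight pairs out of ten; a lower member can be named at M06-2X/def2-TZVP in 10 pairs: at ωB97M-V/def2-TZVP the same member is lower in 9, the other in none, and the call is too close in 1; that count includes this pair.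

Looking ahead to the next pair of this class, take the difference at ωB97M-V/def2-TZVP to be its value at M06-2X/def2-TZVP: within 0.2 kcal/mol of that value eight times out of ten; the ranking is kept in 9 of 10 ranked pairs; in this class one reaction energy alone shifts no more than a difference changes: 0.1 kcal/mol against 0.1 kcal/mol in the median; the accuracy of either level is not what these counts test.

In this pair the difference changes by 0.4 kcal/mol, outside the rule's 0.2 kcal/mol; and the difluoromethyl member keeps the lower reaction energy from M06-2X/def2-TZVP to ωB97M-V/def2-TZVP.

How often such an estimate holds was counted on some computed cases of the class; for further cases it may hold less often.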